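Reading `C[O:8][C@H:4](N)[CH2:7][OH:1]>>C[O:8][CH2:7][C@H:4](N)[OH:1]` as drawn: C4 carries the methoxy oxygen O8, an amino group and one hydrogen, and right next to it sits the methylene carbon C7 with the hydroxyl oxygen O1.

The bonds that change in this step: two carbon-oxygen bonds form and two carbon-oxygen bonds break; the members of its class, steps that start from one molecule, drawn from two public data sets and recomputed here, share this pattern. Of a structure only the changing bonds, and which of them have an atom in common, decide on membership; 9 non-hydrogen atoms is the largest member's size.

Both structures are neutral, with no formal charge on any atom. The reactant is an open chain built on two bonded carbons, C4 and C7. O8 is an ether oxygen linking C4 to a methyl group, and O1 is a hydroxyl oxygen at the chain end. C4 is a stereocentre and holds two heteroatoms, O8 and the amino nitrogen; C7 holds one, O1, plus two hydrogens. On the breaking side: C4-O8 breaks, the bond from C4 to the methoxy group, and C7-O1 breaks, the bond from C7 to the hydroxyl group. The reacting atoms are C4, O1, C7 and O8, and at the saddle point they form a ring of four atoms. In the product, C4-O1 forms and gives C4 a hydroxyl group beside its amino group, and C7-O8 forms and gives the methylene carbon C7 a methoxy group.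

B3LYP-D3(BJ)/def2-SVP for energies, geometries and harmonic frequencies alike, an ideal gas at 298.15 K and 1 atm; in this class one molecule passes through the saddle point, and barriers count from the minimum at the reactant end of the path. To the electronic barrier are added the changes in zero-point energy and thermal enthalpy and the entropy term, which is minus the temperature times the change in entropy. The electronic barrier of this step, 76.4 kcal/mol, becomes 72.0 kcal/mol in free energy: the correction amounts to -4.4 kcal/mol. One molecule keeps its translation and nearly all its rotation: the entropy term alone comes to -0.7 kcal/mol. Over 127 counted steps of the class: a median correction of -3.5 kcal/mol, -4.9 kcal/mol to -2.6 kcal/mol for four in five; this step's correction lies inside that range. On a further step of the class take 3.5 kcal/mol off the electronic barrier and keep a margin of 1.4 kcal/mol: that held in at least four of five counted steps. Here: 76.4 kcal/mol less 3.5 kcal/mol leaves 72.9 kcal/mol, against 72.0 kcal/mol computed: 0.9 kcal/mol apart, inside the margin.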